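For the step `Cc1ccc2[nH]c([C@H](c3ccccc3)[OH:7])c(C)c2c1.CN(C)c1cc[n+:2]([C:8](C)=O)cc1.CC(C)C(=O)[O-:6]>>Cc1ccc2[nH]c([C@H](c3ccccc3)[O:7][C:8](C)=O)c(C)c2c1.CC(C)C(=O)[OH:6].CN(C)c1cc[n:2]cc1`, how high is the barrier, and what are the H7-O6 and C8-N2 distances at the saddle point?

The forecaster thought that O6 of the isobutyrate would pull H7 off O7 while O7 would attack C8 of the acetyl dimethylaminopyridinium and the neutral pyridine would leave in one concerted act. The forecaster pictured the reactants as a tight ion pair. It reasoned that the hydroxyl group and the pull of the cation would hold the carboxylate and would stabilise the reactants. It argued that the charge concentrated on the carboxylate would make this stabilisation strong. Against that the forecaster argued that the step would neutralise both charges and run strongly downhill with a very reactive acylating agent. The forecaster expected the phenyl group and the neighbouring methyl group on the indole to add some cost as O7 approached C8. The transition state should demand a compact arrangement with the acetyl group bent out of plane. The forecaster concluded that these costs would keep the barrier from vanishing.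

For the leaving group the forecaster reasoned that the dimethylamino group would strengthen the bond to the acyl group somewhat. It expected the neutral pyridine to remain an excellent leaving group. C8 should be close to tetrahedral at the saddle point. The forecaster expected C8-N2 to be clearly stretched there. It reasoned that departure of the pyridine would be only partly advanced when O7 was bonding to C8. For the proton the forecaster argued that the carboxylate would be a strong base. It assumed that O7 would need to become nucleophilic. It concluded that H7 should be largely transferred to O6 at the transition state.

As drawn, the step is an acyl transfer from an acyl pyridinium ion to an alcohol, with a carboxylate taking the proton. Behind the geometries and energies stands OrbMol v2, which is a neural network potential. The potential approximates ωB97M-V/def2-TZVPD. The electronic energies were corrected by a small network taught on related steps at the potential's target DFT level. The measure is gas-phase electronic energy, from the minimum on the reactant side; at the reactant end the molecules form one complex.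

For this step the calculation yields a barrier that comes to 7.2 kcal/mol. The blind guess of 12.0 kcal/mol for the barrier was 4.8 kcal/mol too high. This step has a reaction energy that comes to -13.6 kcal/mol from one end of the path to the other, with the products together as one complex. A single arrangement and conformer of the partners was followed, and a lower one may exist.

GFN2-xTB gave the bond orders, of Wiberg's kind. The reactant shows O7-H7 of length 1.00 Å at the reactant end of the path in the hydroxyl group of the substrate and a C8-N2 distance of 1.47 Å at the reactant end of the path in the acetyl dimethylaminopyridinium. Around the proton H7, the computed structure has O7-H7 with a bond order of 0.44 in the transition structure and H7-O6 with a bond order of 0.38. The distances there are an O7-H7 distance of 1.17 Å at the saddle point and an H7-O6 distance of 1.24 Å in the transition state. The guess of 1.10 Å for H7-O6 came out 0.14 Å too short. O6 then holds the former H7 with an H7-O6 distance of 0.98 Å at the product end.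

For the acyl carbon, O7 holds C8 with O7-C8 at 1.36 Å at the path's end. The bonds at C8 in the saddle point appear as O7-C8 with a bond order of 0.36 at the transition state and C8-N2 with a bond order of 0.81. The same two bonds measure an O7-C8 distance of 1.89 Å at the saddle point and a C8-N2 distance of 1.54 Å in the transition structure. The forecast of 1.80 Å for C8-N2 was 0.26 Å too long. Zero-point energy is missing from the electronic energies, while a hydrogen moves in this step. A hydrogen bond that is not drawn joins a hydrogen on nitrogen that stays on its atom to an oxygen (two bonds from O6) at all three points. The path ends with the pyridine off the carbon, and a shallow adduct in between cannot be ruled out at the reference level.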